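`O=[C:6]=[C:5](C(F)(F)F)C(F)(F)F.[CH:1]#[CH:8]>>O=[C:6]1[C:5](C(F)(F)F)(C(F)(F)F)[CH:8]=[CH:1]1`

`O=[C:6]=[C:5](F)F.[CH:1]#[CH:8]>>O=[C:6]1[C:5](F)(F)[CH:8]=[CH:1]1`

Each of the two reactions drawn here, read from left to right, is a [2+2] cycloaddition of a ketene with an alkyne to a cyclobutenone.

One change separates the two drawings: the pair of groups on C5. The trifluoromethyl member carries two trifluoromethyl groups there, each attached through its carbon, and the fluoro member carries two fluorine atoms. Those groups sit directly on a reacting atom: C5 is one end of a new bond. Each ketene is a short chain: oxygen doubly bonded to C6, and C6 doubly bonded to C5. The partner in both members is acetylene, two carbons, C1 and C8, joined by a triple bond, each with one hydrogen. Two bonds form in each reaction: C5-C8 and C6-C1. Nothing comes completely apart. C5-C6 drops to a single bond, and C1-C8 drops to a double bond. Each product is a cyclobutenone, a ring of four carbons with a carbonyl group and one ring double bond. Going round the ring, the atoms run C5, C6, C1, C8, with the oxygen on C6. In the product of the trifluoromethyl member, C5 bears the two trifluoromethyl groups; in that of the fluoro member, it bears the two fluorine atoms.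

Which barrier is the lower is said only for gaps over 1.0 kcal/mol; the level B3LYP-D3(BJ)/def2-SVP and the gas phase hold for every barrier here; for either member a barrier is the height above the separated molecules; one set of geometries, from B3LYP-D3(BJ)/def2-SVP, serves both kinds of energy, and the harmonic frequencies come from there too; a zero-point-corrected energy holds the electronic energy and the zero-point energy of the harmonic vibrations.

The barriers in electronic energy are 26.1 kcal/mol for the trifluoromethyl member and 6.3 kcal/mol for the fluoro member: the two lie 19.8 kcal/mol apart, and the fluoro member has the lower barrier.

In the zero-point-corrected energy the calculation gives 26.6 kcal/mol for the trifluoromethyl member and 6.8 kcal/mol for the fluoro member; the gap is 19.8 kcal/mol, and the lower barrier is the fluoro member's.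

Going from electronic energy to the zero-point-corrected energy, the barrier of the trifluoromethyl member moves by +0.5 kcal/mol, that of the fluoro member by +0.5 kcal/mol; the gap, the fluoro member's barrier less the trifluoromethyl member's, stays at -19.8 kcal/mol: no move, to the tenth.

Across 60 counted pairs of 53 reactions in this class, a barrier's move has a median size of 0.4 kcal/mol, a gap's move one of 0.2 kcal/mol, and eight of ten gaps move by no more than 0.4 kcal/mol; where the gap is called in electronic energy, in 50 pairs, the order holds in the zero-point-corrected energy in 47, turns in none and is too close to call in 3; this pair is one of those counted.

Where a further pair of the class comes in, what the gap is in electronic energy serves as the estimate in the zero-point-corrected energy, and 0.4 kcal/mol is what eight of ten keep within; a barrier by itself moves by 0.4 kcal/mol in the median, at least twice as far as a gap (0.2 kcal/mol); the 0.4 kcal/mol comes from the spread of the gaps' moves and holds nothing of the error of the harmonic treatment.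

With 0.0 kcal/mol, the move of this pair's gap lies within the 0.4 kcal/mol that eight of ten keep; the pair's order holds: the fluoro member has the lower barrier in electronic energy and in the zero-point-corrected energy.

How often such an estimate holds was counted on some computed cases of the class; for further cases it may hold less often.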